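`O=[C:1]=[CH:8]Cl.Fc1ccc([CH:4]=[O:9])cc1>>O=[C:1]1[C@@H:8](Cl)[C@H:4](c2ccc(F)cc2)[O:9]1`

`O=[C:1]=[CH:8]Br.Fc1ccc([CH:4]=[O:9])cc1>>O=[C:1]1[C@H:8](Br)[C@@H:4](c2ccc(F)cc2)[O:9]1`

Each of the two reactions drawn here, read from left to right, is a [2+2] cycloaddition of a ketene with a carbonyl compound to a beta-lactone.

Both the chloro member and the bromo member use the same carbonyl partner, para-fluorobenzaldehyde, whose formyl carbon C4 is double-bonded to O9 and carries the fluorinated aryl ring. The ketene partner is chloroketene in the chloro member and bromoketene in the bromo member. In each, the central carbon C1 is double-bonded to the ketene oxygen and to C8, and C8 carries one hydrogen atom and the halogen. In both reactions two bonds form: C8-C4 joins the terminal ketene carbon to the formyl carbon, and C1-O9 joins the central ketene carbon to the aldehyde oxygen. C8-C1 drops to a single bond, and so does C4-O9, while the ketene oxygen stays on C1 as a carbonyl oxygen. The one group changed from member to member is the halogen on C8: chlorine in the chloro member, bromine in the bromo member. It sits directly on a reacting atom, one that gains a bond. Each product is a beta-lactone, a four-membered ring of three carbon atoms and one oxygen atom. Its ring carbons bear the halogen and the fluorinated aryl ring on adjacent positions, C8 and C4.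

One set of geometries, from B3LYP-D3(BJ)/def2-SVP, serves both levels; electronic energy and the gas phase apply to every barrier here; both members' barriers are counted from the separated molecules; a gap is called only where it is larger than 1.0 kcal/mol. For the chloro member the barrier at B3LYP-D3(BJ)/def2-SVP is 8.9 kcal/mol, for the bromo member it is 10.5 kcal/mol; the gap is 1.6 kcal/mol, and the lower barrier is the chloro member's. At ωB97M-V/def2-TZVP, the chloro member has a barrier of 15.3 kcal/mol and the bromo member one of 17.0 kcal/mol, a gap of 1.7 kcal/mol with the chloro member as the lower. Set against B3LYP-D3(BJ)/def2-SVP, ωB97M-V/def2-TZVP moves the chloro member's barrier by +6.4 kcal/mol and the bromo member's by +6.5 kcal/mol: the gap (the bromo member's barrier less the chloro member's) goes from +1.6 kcal/mol to +1.7 kcal/mol and so moves by 0.1 kcal/mol. Among 461 counted pairs that 357 reactions of the class form, 4.7 kcal/mol is the median size of a barrier's move and 0.7 kcal/mol that of a gap's; eight of ten gaps move by 1.5 kcal/mol or less; of the 338 pairs whose gap is called at B3LYP-D3(BJ)/def2-SVP, the order at ωB97M-V/def2-TZVP is the same in 306, the reverse in 4 and too close to call in 28; the class's count takes in this pair too. For a further pair of this class, the gap at ωB97M-V/def2-TZVP is usually found within 1.5 kcal/mol of the gap at B3LYP-D3(BJ)/def2-SVP; a barrier by itself moves by 4.7 kcal/mol in the median, at least twice as far as a gap (0.7 kcal/mol); these numbers are on the change of level alone, not on how true either level is. The gap of this pair moves by 0.1 kcal/mol, which lies within the 1.5 kcal/mol that covers eight cases of ten; the pair's order holds: the chloro member has the lower barrier at B3LYP-D3(BJ)/def2-SVP and at ωB97M-V/def2-TZVP.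

How often such an estimate holds was counted on some computed cases of the class; for further cases it may hold less often.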